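`COC(=O)[CH:8]=[N+:2]=[N-:7].FC(F)(F)[N:1]=[CH2:5]`

Which bonds have to be made and broken between C8, N2 and N7 on one side and N1 and C5 on the other in `COC(=O)[CH:8]=[N+:2]=[N-:7].FC(F)(F)[N:1]=[CH2:5]>>COC(=O)[C@H:8]1[N:2]=[N:7][N:1](C(F)(F)F)[CH2:5]1`?

The step drawn here, read from left to right, is a 1,3-dipolar cycloaddition of a diazo compound to an imine.

What does each molecule bring? The left-hand molecule, `COC(=O)[CH:8]=[N+:2]=[N-:7]`, is methyl diazoacetate. Its chain of three atoms runs C8, N2, N7. C8 carries one hydrogen and the methyl ester group, and C8-N2 is drawn as a double bond. N2 bears the formal positive charge, and N7, the terminal atom, bears the formal negative charge. The right-hand molecule, `[CH2:5]=[N:1]C(F)(F)F`, is an imine. C5 is its methylene end, double-bonded to N1, and N1 bears the trifluoromethyl group.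

Which bonds form? There are two. C8-C5 forms between the diazo carbon and the methylene end. N7-N1 forms between the terminal nitrogen of the diazo group and the imine nitrogen.

What becomes of the bonds already present? C8-N2 drops to a single bond, and C5-N1 drops to a single bond. N2-N7 is drawn as a double bond on both sides of the arrow. No bond is drawn as broken, and no atom or group leaves.

What is new in the product, `COC(=O)[C@@H:8]1[CH2:5][N:1](C(F)(F)F)[N:7]=[N:2]1`? It has a five-membered ring of two carbons and three nitrogens, in the sequence C8, N2, N7, N1, C5. C8 bears its hydrogen and the ester group beside two ring bonds and is a stereocentre as drawn. N1 bears the trifluoromethyl group beside two ring bonds, and C5 is a ring methylene. The formal charges of the diazo group are gone.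

Gas phase, electronic energies, barriers from the separated molecules; the geometries come from B3LYP-D3(BJ)/def2-SVP.

This step's barrier is 11.2 kcal/mol at B3LYP-D3(BJ)/def2-SVP and 13.6 kcal/mol at ωB97M-V/def2-TZVP: it moves by +2.4 kcal/mol.

In its class, 54 steps computed alike, the same change comes to +3.2 kcal/mol in the median and to between +2.0 kcal/mol and +4.2 kcal/mol in eight of ten: this step lies inside that span.

In eight of ten or more of these steps the class's median, added to the barrier at B3LYP-D3(BJ)/def2-SVP, gave the barrier at ωB97M-V/def2-TZVP to within 1.2 kcal/mol: on a next step of the class computed alike allow for that much.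

For this step the sum is 14.4 kcal/mol and the barrier at ωB97M-V/def2-TZVP 13.6 kcal/mol: 0.8 kcal/mol apart, within the allowance; with nothing added the two barriers lie 2.4 kcal/mol apart; this step is itself among the 54 steps counted.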